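`c12n(C)c(nc2cccc1)-c1c(ccc(N2CCc3c(C2)c[c:3]([C:1](=[O:6])[N:2]2[CH2:4]COC[CH2:5]2)s3)c1)Cl`

A benzimidazole with a methyl group on one nitrogen is bonded, through the carbon between its two nitrogens, to a benzene ring that also carries a chlorine atom. That benzene ring is bonded to the nitrogen of a partly saturated ring fused to a thiophene. The thiophene carbon C3 carries a carbonyl group, whose carbon C1 is bonded to N2, the nitrogen of a morpholine ring.

`c12n(C)c(nc2cccc1)-c1c(ccc(N2CCc3c(C2)c[c:3]([C:1](=[O:6])[N:2]2[CH2:4]COC[CH2:5]2)s3)c1)Cl`

The moving part is C1-N2. The motion is a turn about the bond from carbon to nitrogen in a tertiary amide. The carbonyl oxygen is O6, and C4 and C5 are the morpholine carbons bonded to N2. A neural network potential named OrbMol v2 yielded both geometries and energies.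

The forecaster reasoned that the nitrogen lone pair fed into the carbonyl, giving C1-N2 partial double-bond character that was lost at a perpendicular geometry partway through the turn. It took a simple dialkyl amide as its reference and judged that the barrier here would fall below that value, as the electron-rich thiophene competed with N2 in donating to the carbonyl, while the morpholine oxygen withdrew through the sigma framework and made N2 a poorer donor. It also supposed that crowding between the thiophene and the nearby methylene destabilised the planar minimum and eased at the saddle point, and that the thiophene, with little bulk beside C3, stayed roughly coplanar with the carbonyl. The two ends were judged almost equivalent, as C4 and C5 were chemically alike and differed only through the remote asymmetry of the thiophene. At the transition state it pictured N2 pyramidalised, its lone pair lying roughly in the carbonyl plane, and C1-N2 stretched to a nearly single bond. On that reasoning it committed to a barrier well under that of the simple amide.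

Barriers count from the starting form, in gas-phase electronic energy, except where stated. The turn passes over an 8.9 kcal/mol barrier in electronic energy and a barrier of 9.2 kcal/mol in free energy at 298 K, low modes treated after Grimme. The path began from one initial conformer. The guess for the barrier in electronic energy, 13.5 kcal/mol, turned out 4.6 kcal/mol too high. The end lies at 0.3 kcal/mol in electronic energy against the start, which counts as level. The free energy of the step at 298 K comes to 0.3 kcal/mol. C5 and C4 are alike in the drawing, so any gap between the ends comes from the shape of the rest.

The geometry can be followed first through the torsion angles. C5 and C4 trade places: C5 is on the side of O6 at the start, C4 at the end. The torsion angle O6-C1-N2-C4 is about 150° at the start, 61° in the transition state and about 0° at the end. The torsion angle O6-C1-N2-C5 passes from about 0° at the start to -61° in the transition structure and to about -145° at the end. At the transition state C5 and C4 straddle the carbonyl plane and lean toward O6. The bonds and angles around the carbonyl carbon and the nitrogen complete the description. C1-N2 passes from 1.37 Å at the start to 1.44 Å at the saddle and to 1.37 Å at the end. For the axis at the transition state the guess stood at 1.45 Å, 0.01 Å too long. The sum of the three bond angles at N2 moves from 354° through about 330° in the transition state to 353°. C1-C3 passes from 1.49 Å through 1.46 Å at the saddle point to 1.49 Å. C1-O6 is 1.22 Å at the start, 1.21 Å at the saddle point and 1.22 Å at the end. The potential was trained to match ωB97M-V in def2-TZVPD. The group joined through C3-C1 turns as well. Only one of the two paths over the top was followed.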